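Start with what hangs on each reacting atom. In `[CH:7]#[N+:5][CH2-:3]`, C7 carries one hydrogen and is triple-bonded to N5, N5 holds the formal positive charge, and C3 is a methylene end with the formal negative charge. Both carbon ends, C7 and C3, carry only hydrogen. The other partner is `CS(=O)(=O)/[N:9]=[CH:6]/C`. It has a double bond between C6 and N9. The methanesulfonyl group sits on N9 through its sulfur, and the two oxygens and a methyl group sit on that sulfur. C6 carries a methyl group of its own and one hydrogen.

Written out in full, the step is `[CH:7]#[N+:5][CH2-:3].CS(=O)(=O)/[N:9]=[CH:6]/C>>CS(=O)(=O)[N:9]1[CH2:3][N:5]=[CH:7][C@H:6]1C`. As drawn, from left to right, this step is a 1,3-dipolar cycloaddition of a nitrile ylide to an imine.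

Two bonds form, C7-C6 and C3-N9. As drawn, C7 pairs with C6, and C3 pairs with N9. C6-N9 drops to a single bond, and C7-N5 drops from a triple to a double bond. The product `C[C@@H:6]1[CH:7]=[N:5][CH2:3][N:9]1S(C)(=O)=O` has a five-membered ring. In the product, N9 still carries the methanesulfonyl group, C6 still carries its methyl group and is drawn as a stereocentre, and C3 is a methylene group between N9 and N5.

Two notes on the numbers to come. Unless something else is named, an energy here is an electronic energy at B3LYP-D3(BJ)/def2-SVP in the gas phase, and a barrier is counted from the complex of the two partners. Bond orders are Wiberg bond orders in the IAO basis.

Where does the transition state lie? The transition state lies at 24% of the stretch of the path in which the bonds change. Look at that spot at the gap between C7 and C6 and the gap between C3 and N9: at 24% of the stretch of the path in which the bonds change the electronic energy at B3LYP-D3(BJ)/def2-SVP in the gas phase is 3.5 kcal/mol above the complex of the two partners, with C7-C6 at 2.20 Å (bond order 0.32), C3-N9 at 2.87 Å (0.09).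

How high is the barrier? The calculation has a barrier in electronic energy above the complex of the two partners at B3LYP-D3(BJ)/def2-SVP in the gas phase that comes to 3.5 kcal/mol, next to a barrier in electronic energy above the complex of the two partners at ωB97M-V/def2-TZVP//B3LYP-D3(BJ)/def2-SVP in the gas phase that comes to 4.2 kcal/mol.

Which of the two new bonds has come further at the transition state? C7-C6 is further along than C3-N9 at the transition state.

Do the two bonds change together or one after the other? Along the path C3-N9 lags behind C7-C6.

Where on the path is each one half changed? C7-C6 is half changed at 34% of the stretch of the path in which the bonds change, and C3-N9 is half changed at 71% of that stretch.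

Look again at C7-C6 and C3-N9: at 99% of the stretch of the path in which the bonds change the electronic energy at B3LYP-D3(BJ)/def2-SVP in the gas phase is 40.5 kcal/mol below the complex of the two partners, with C7-C6 at 1.52 Å (bond order 0.98), C3-N9 at 1.67 Å (0.85). The point at 99% of that stretch is not the path's end: its energy stands 13.4 kcal/mol above the minimum at the product end of the path. The step shows a -53.9 kcal/mol reaction energy in electronic energy between the minima at the two ends of the path at B3LYP-D3(BJ)/def2-SVP in the gas phase.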